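`CC(=O)c1ccc([C:7]2=[CH:1][C:6](=[O:4])[C:5](=[O:2])[N:10]2C)cc1`

What sits on and next to the reacting atoms? In the five-membered ring of the reactant, N10 bears a methyl group, C7 bears a para-acetylphenyl group and C1 bears one hydrogen, while C5 carries O2 and C6 carries O4: `CC(=O)c1ccc([C:7]2=[CH:1][C:6](=[O:4])[C:5](=[O:2])[N:10]2C)cc1>>CC(=O)c1ccc(/[C:7]([CH:1]=[C:6]=[O:4])=[N:10]\C)cc1.[C-:5]#[O+:2]`.

The step drawn here, read from left to right, is a loss of carbon monoxide from a pyrrole-2,3-dione to an imidoylketene.

How are the reacting atoms linked in the ring? The ring runs from N10 to C5, on to C6 and C1, then to C7 and back to N10. The two carbons that bear oxygen stand side by side. C5 is joined to N10 on one side and to C6 on the other. C7 is joined to N10 and holds the ring's one carbon-carbon double bond, the one to C1.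

Which atoms leave the ring? C5 and O2 leave as one unit, carbon monoxide. This takes two broken bonds: N10-C5 breaks and C5-C6 breaks. As drawn, these are the only two bonds that are cut, and no pair of atoms that starts unbonded ends up bonded. In the small product, C5-O2 rises to a triple bond, drawn with a formal negative charge on C5 and a formal positive charge on O2.

What becomes of the other ring atoms? With both ring bonds of C5 gone, the ring is open, and N10, C7, C1 and C6 form a chain. N10-C7 rises to a double bond, C1-C7 drops to a single bond, and C6-C1 rises to a double bond. O4 stands on C6 on both sides of the arrow, drawn with a double bond each time.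

What is new in the large product? It holds an imine at N10 and C7 and a ketene at C1, C6 and O4.

Counted from the reactant at its lowest located minimum; in this class one molecule passes through the saddle point; all at B3LYP-D3(BJ)/def2-SVP, geometries and harmonic frequencies too, as an ideal gas at 298.15 K and 1 atm. Added here are the changes in zero-point energy and thermal enthalpy and the entropy term, which is minus the temperature times the change in entropy. A correction of -4.9 kcal/mol leads from 45.2 kcal/mol in electronic energy to 40.3 kcal/mol in free energy. One molecule keeps its translation and nearly all its rotation: the entropy term alone comes to -2.1 kcal/mol. 176 reactions counted for the class: a median correction of -4.8 kcal/mol, four in five between -5.5 kcal/mol and -4.2 kcal/mol; here it lies inside that range. Taking 4.8 kcal/mol off the electronic barrier of each of these reactions gave the one in free energy to within 0.7 kcal/mol in at least four cases in five: the margin to keep. 45.2 kcal/mol less 4.8 kcal/mol leaves 40.4 kcal/mol; computed: 40.3 kcal/mol; the gap, 0.1 kcal/mol, lies inside the margin.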